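How high is the barrier in this step? Turn to the drawing and read off what sits on the metal.

Here is the step: `[CoH:1]<-1(<-[C-]#[O+])(<-[C-:6]#[O+])(<-[P:3](c2ccccc2)(c2ccccc2)c2ccccc2)<-[CH:4](=[CH2:5]1)C[C@@]1(O[C@H]([C@@H]([C@@H]1O)O)n1ccc([nH]c1=O)=O)CO>>[Co:1]([C@@H:4]([CH3:5])C[C@@]1(O[C@@H](n2ccc(=O)[nH]c2=O)[C@@H]([C@@H]1O)O)CO)(<-[C-:6]#[O+])(<-[C-]#[O+])<-[P:3](c1ccccc1)(c1ccccc1)c1ccccc1`

An arrow in the drawing marks a ligand atom that lends electrons to the metal, and neighbouring carbons with arrows are held side-on as one unit. In the starting complex Co1 carries triphenylphosphine and two carbon monoxide ligands. Co1 also carries the hydride H1 and the alkene C4-C5, and C4 bears a methylene arm ending in a five-membered sugar ring with a uracil on it. The step is a hydride shift from cobalt to the end carbon of a bound alkene. C5-H1 forms while Co1-H1 and Co1-C5 turn into an agostic contact. At the end H1 and C5 are held by Co1 in an agostic contact that is not drawn. The source of the energies and coordinates is a neural network potential, OrbMol v2; OrbMol v2 approximates ωB97M-V/def2-TZVPD, and a small network trained at this level on similar steps corrected geometries and energies alike. The complex was treated as a singlet throughout.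

The forecaster was given the drawing, the kind of step, the method and a note on the starting form, but no number. The forecaster judged the metal saturated at the start, with the hydride, both carbonyls, the phosphine and the side-on alkene in place. It reasoned that insertion left an electron-poor alkyl with one open site, which a neighbouring carbon-hydrogen bond could partly fill. It judged the hydride weakly held as the carbonyls drew electron density away, while the strongly donating phosphine held the alkene more firmly through back-donation and added to the cost of insertion. It expected the alkene to turn first until C4-C5 lay in the plane of Co1-H1, a turn that carried a cost and pushed C4 and its sugar arm towards the carbonyls and the phosphine. It judged that the phosphine beside H1 added some crowding, that the arm stayed far enough away to avoid a severe clash, and that the barrier came out moderate. It reasoned that hydrogen transfer from a first-row metal was easy, and it expected a four-centre saddle point with H1 still near the metal and C5-H1 still long. It reasoned that a strong carbon-hydrogen bond and a cobalt-carbon bond paid for the lost hydride and alkene contacts, that lost coordination and a crowded secondary alkyl took part of that gain away, and that an agostic contact recovered some of it, leaving the step mildly downhill.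

What did the calculation find? Barriers count from the starting form, as gas-phase electronic energy. The step passes through a saddle point 8.5 kcal/mol above the start. One starting conformer underlies the barrier. For the barrier the guess came to 12.0 kcal/mol, 3.5 kcal/mol too high. And where does the step end? Counted from the start, the final form is 1.9 kcal/mol lower. The guess of -4.0 kcal/mol for end minus start came out 2.1 kcal/mol too low.

What does the top of the barrier look like? At the start the alkene lies across the line from Co1 to H1, and at the saddle point it is still partly turned. C5-H1 goes from 1.64 Å at the top of the barrier to 1.16 Å in the final form. For C5-H1 at the saddle point the guess stood at 1.62 Å, 0.02 Å too short. Co1-H1 runs from 1.46 Å through 1.49 Å at the top of the barrier to 1.74 Å. The forecast of 1.53 Å for Co1-H1 at the saddle point turned out 0.04 Å too long. Co1-C5 is 2.05 Å in the starting form, 2.09 Å at the top of the barrier and 2.20 Å in the final form. Co1-C4 is 2.05 Å at the top of the barrier and 1.96 Å in the final form. In the starting form C4-C5 is 1.40 Å, at the top of the barrier 1.41 Å, in the final form 1.50 Å. At the top of the barrier the angle C4-Co1-H1 comes to 85°, and at the top of the barrier the angle Co1-H1-C5 comes to 84°. Co1-C6 is 1.81 Å in the starting form, 1.77 Å at the top of the barrier and 1.77 Å in the final form. At the start P3 stands beside H1 on Co1, and at the end it still stands beside H1.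

One arrangement of the ligands was computed. No other reactive group of the molecule was tried. Zero-point energy is left out of the electronic energies, and a hydrogen moves in this step. Just this one step of the cycle was computed. The calculation did not choose which carbon ends on cobalt; the drawing set it.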